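The forecaster thought first of a formyl group that would migrate while a ring closes. The structures allow that reading. In the reactant `C=[C:8](C/[C:5](O)=[CH:6]\N)[CH:4]=O` the formyl carbon C4 is bonded to C8, which also carries a terminal methylene group and a methylene bridge to C5. C5 bears the hydroxyl group and is doubly bonded to C6, the carbon with the amino group. In the product `C=[C:8]1C[C:5]1(O)[CH:6](N)[CH:4]=O` the formyl carbon stands on C6, and C8, the bridging methylene carbon and C5 make up a three-membered ring that keeps the methylene group outside it. On the way C5-C8 forms, C4-C6 forms and C8-C4 breaks, while C5-C6 drops to a single bond.

The forecaster reasoned that the hydroxyl and amino groups would make the double bond a strong pusher toward the formyl carbon. It reasoned also that C8 should be a poor place for attack, and that the bond to be cleaved would be a normal single bond steadied by conjugation. Closing a small ring while cleaving such a bond was expected to require several bonds to be partly made and partly broken at once. The forecaster concluded that the barrier should exceed that of a simple intramolecular addition, and it thought that the donor groups would temper it somewhat. For the geometry, the forecaster pictured the formyl carbon bridging between C8 and C6, with its old bond to C8 expected to be stretched but still present. The new ring bond was expected to be the longer of the two, since the forecaster thought that ring closure would trail the push from the double bond. With making and breaking expected to stand at like degrees of completion, the forecaster judged that the saddle point would lie in the middle of the path.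

The optimised saddle point is a ring of four reacting atoms, C4, C6, C5 and C8, and it has a single imaginary frequency of 600i cm-1. The ring-closing contact comes first: the calculation finds a C5-C8 distance of 1.83 Å at the transition state, against a C5-C8 distance of 1.47 Å at the product end of the path. On this contact, the blind forecast of 2.15 Å for C5-C8 at the transition state came out 0.32 Å too long. The bond that the formyl carbon gives up starts from a C8-C4 distance of 1.48 Å at the reactant end of the path, and the saddle point shows a C8-C4 distance of 1.81 Å at the transition state. The forecast of 1.95 Å for C8-C4 came out 0.14 Å too long, which counts as a hit. The remaining contact of the four-membered array is the one that receives the formyl carbon, and here C4-C6 at the transition state, 1.59 Å, is shorter than C8-C4, 1.81 Å.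

How far has each bond come? A word on definitions is needed for that: the bond orders are of Wiberg's kind, in the IAO basis and the charges are IAO charges, at B3LYP-D3(BJ)/def2-SVP. By this count C4-C6 has made 88% of its change in bond order at the transition state, whereas C5-C8 has made 43% of its change in bond order and C8-C4 has made 45% of its change in bond order. The making of C4-C6 thus runs ahead of the breaking of C8-C4, though the forecaster had expected making and breaking to stand at like degrees of completion. The former double bond has a C5-C6 bond order of 0.99. In the imaginary mode the weights are spread differently: C8-C4 makes up 65% of the stretching of the three forming and breaking bonds in the imaginary mode, and C4-C6 makes up 6% of the stretching of the three forming and breaking bonds in the imaginary mode. The overall measure is that on average the three forming and breaking bonds stand at 59% of their change in bond order at the transition state. As to where the saddle point lies, the blind forecast that the transition state would be central holds: the saddle point is central.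

The charge on the hydroxyl-bearing carbon can be followed as well, with 0.14 e on C5 at the reactant end of the path and 0.32 e on C5 at the transition state.

There remains the energy, and its convention is stated once: unless something else is named, an energy here is an electronic energy at M06-2X/def2-TZVP on geometries from B3LYP-D3(BJ)/def2-SVP in the gas phase, and a barrier is counted from the minimum at the reactant end of the path. Between the two ends the computed path has a reaction energy in electronic energy between the minima at the two ends of the path at M06-2X/def2-TZVP//B3LYP-D3(BJ)/def2-SVP in the gas phase that comes to 24.6 kcal/mol. The climb to the saddle point is a barrier in electronic energy above the minimum at the reactant end of the path at M06-2X/def2-TZVP//B3LYP-D3(BJ)/def2-SVP in the gas phase that comes to 73.0 kcal/mol. For the height of this step, the blind forecast of 38.0 kcal/mol for the barrier in electronic energy above the minimum at the reactant end of the path at M06-2X/def2-TZVP//B3LYP-D3(BJ)/def2-SVP in the gas phase came out 35.0 kcal/mol too low.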